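`Br[c:6]1[cH:8][cH:9]o[cH:1]1.CC(=O)/[CH:5]=[CH:3]/Cl`

I start with the ring in which the bonds change. At the saddle point the reacting atoms form a ring of six atoms: C9, C8, C6, C1, C3, C5. Four of them come from the bromofuran `Br[c:6]1[cH:8][cH:9]o[cH:1]1`. The other two come from the chloro enone `CC(=O)/[CH:5]=[CH:3]/Cl`. I write the whole step down: `Br[c:6]1[cH:8][cH:9]o[cH:1]1.CC(=O)/[CH:5]=[CH:3]/Cl>>CC(=O)[C@H:5]1[C@@H:9]2O[C@@H:1]([C:6](Br)=[CH:8]2)[C@@H:3]1Cl`.

Now I go round the ring. C9-C5 forms. C1-C3 forms. Those are the two new bonds. C9-C8 drops to a single bond. C6-C1 drops to a single bond. C5-C3 drops to a single bond. C8-C6 rises to a double bond. The bromine stays on C6. The chlorine stays on C3. The acetyl group stays on C5. The oxygen still links C9 and C1, now as a bridge in the product `CC(=O)[C@@H]1[C@@H](Cl)[C@H]2O[C@@H]1C=C2Br`. The transition state is endo, with the acetyl carbonyl group s-cis to the reacting C5-C3 double bond.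

So the bookkeeping is done. What does the step cost? I need a convention before any energy: the level is B3LYP-D3(BJ)/def2-SVP in the gas phase and the energies are given in electronic energy, unless something else is named; a barrier is counted from the separated molecules. The saddle point and the minima on both sides were optimised there. Every other level is a single point on those geometries.

At the geometry's own level the calculation gives a barrier in electronic energy above the separated molecules at B3LYP-D3(BJ)/def2-SVP in the gas phase that comes to 14.1 kcal/mol. For the product side I find a reaction energy in electronic energy between the separate, relaxed molecules of the two sides at B3LYP-D3(BJ)/def2-SVP in the gas phase that comes to -11.3 kcal/mol.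

How far does the number differ from level to level? I take the names in order. I keep the same functional and change the basis set. That yields a barrier in electronic energy above the separated molecules at B3LYP-D3(BJ)/6-31G(d)//B3LYP-D3(BJ)/def2-SVP in the gas phase that comes to 13.2 kcal/mol. As for the shift, going from B3LYP-D3(BJ)/def2-SVP to B3LYP-D3(BJ)/6-31G(d)//B3LYP-D3(BJ)/def2-SVP, in electronic energy in the gas phase, moves the barrier, counted from the separated molecules, by 0.9 kcal/mol, which counts as about the same.

Next name. I get a barrier in electronic energy above the separated molecules at PBE0-D3(BJ)/def2-SVP//B3LYP-D3(BJ)/def2-SVP in the gas phase that comes to 11.1 kcal/mol. Against the geometry's own level, going from B3LYP-D3(BJ)/def2-SVP to PBE0-D3(BJ)/def2-SVP//B3LYP-D3(BJ)/def2-SVP, in electronic energy in the gas phase, lowers the barrier, counted from the separated molecules, by 3.0 kcal/mol. The reaction energy here is a reaction energy in electronic energy between the separate, relaxed molecules of the two sides at PBE0-D3(BJ)/def2-SVP//B3LYP-D3(BJ)/def2-SVP in the gas phase that comes to -19.8 kcal/mol.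

Next name again. On the same geometries I obtain a barrier in electronic energy above the separated molecules at ωB97X-D/def2-SVP//B3LYP-D3(BJ)/def2-SVP in the gas phase that comes to 17.6 kcal/mol. In this case going from B3LYP-D3(BJ)/def2-SVP to ωB97X-D/def2-SVP//B3LYP-D3(BJ)/def2-SVP, in electronic energy in the gas phase, raises the barrier, counted from the separated molecules, by 3.5 kcal/mol.

One level remains. It has a barrier in electronic energy above the separated molecules at ωB97X-D/def2-TZVP//B3LYP-D3(BJ)/def2-SVP in the gas phase that comes to 20.7 kcal/mol. Here going from B3LYP-D3(BJ)/def2-SVP to ωB97X-D/def2-TZVP//B3LYP-D3(BJ)/def2-SVP, in electronic energy in the gas phase, raises the barrier, counted from the separated molecules, by 6.6 kcal/mol.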